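Start with the two molecules as drawn: `CC(=O)[C:8]#[N+:9][N-:4]C.COB(OC)[C:6]#[CH:7]>>COB(OC)[c:6]1[c:8](C(C)=O)[n:9][n:4](C)[cH:7]1`. C8 carries an acetyl group and is joined to N9, which bears the formal positive charge. N9 is joined to N4, which bears a methyl group and the formal negative charge. In the other molecule, C6 and C7 are the two ends of the triple bond. C6 carries the dimethoxyboryl group, and C7 carries hydrogen.

As drawn, from left to right, this step is a 1,3-dipolar cycloaddition of a nitrile imine to an alkyne.

Which bonds must form? The new bonds are C8-C6 and N4-C7. The product holds a five-membered ring with the acetyl group on C8, the boron group on C6 and the methyl group on N4.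

How high should the climb be? The forecaster reasoned that the acetyl group would draw electron density from the dipole. It reasoned that the boron group would polarize the alkyne. The forecaster judged the pairing of C8 with C6 and of N4 with C7 to be a reasonable charge match. It thought a very reactive dipole and a decent alkyne partner should keep the barrier down.

And how much energy should the step release? The forecaster reasoned that a carbon-carbon triple bond and the dipole would be traded for two new sigma bonds and an aromatic ring, and that the reaction energy should be strongly negative.

Now the barrier itself. What follows is electronic energy at ωB97M-V/def2-TZVP on geometries from B3LYP-D3(BJ)/def2-SVP in the gas phase, with each barrier counted from the separated molecules, wherever nothing else is named. The calculation gives a 4.2 kcal/mol barrier at ωB97M-V/def2-TZVP//B3LYP-D3(BJ)/def2-SVP in the gas phase, in electronic energy, above the separated molecules. The blind forecast of 11.0 kcal/mol for the barrier in electronic energy above the separated molecules at ωB97M-V/def2-TZVP//B3LYP-D3(BJ)/def2-SVP in the gas phase came out 6.8 kcal/mol too high.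

What becomes of that figure as the kind of energy changes? Zero-point energy comes in next, with a 4.7 kcal/mol barrier at ωB97M-V/def2-TZVP//B3LYP-D3(BJ)/def2-SVP in the gas phase, in electronic energy with zero-point energy, above the separated molecules. Enthalpy brings a 4.4 kcal/mol barrier at ωB97M-V/def2-TZVP//B3LYP-D3(BJ)/def2-SVP in the gas phase, in enthalpy, above the separated molecules.

The free energy of activation is the difference in free energy between the saddle point and the starting molecules, the quantity that sets the rate of a step at a given temperature. The harmonic treatment arrives at an 18.2 kcal/mol barrier at ωB97M-V/def2-TZVP//B3LYP-D3(BJ)/def2-SVP in the gas phase, in free energy (harmonic, 1 atm), above the separated molecules. Treating the low modes after Grimme brings an 18.6 kcal/mol barrier at ωB97M-V/def2-TZVP//B3LYP-D3(BJ)/def2-SVP in the gas phase, in free energy (low modes after Grimme, 1 atm), above the separated molecules. The change of standard state leads to a 16.3 kcal/mol barrier at ωB97M-V/def2-TZVP//B3LYP-D3(BJ)/def2-SVP in the gas phase, in free energy (harmonic, 1 M), above the separated molecules. With the low modes after Grimme and that same standard state, the step faces a 16.7 kcal/mol barrier at ωB97M-V/def2-TZVP//B3LYP-D3(BJ)/def2-SVP in the gas phase, in free energy (low modes after Grimme, 1 M), above the separated molecules.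

Where does the step lead? The path ends at a reaction energy of -105.1 kcal/mol at ωB97M-V/def2-TZVP//B3LYP-D3(BJ)/def2-SVP in the gas phase, in electronic energy, between the minima at the two ends of the path. The geometry level has a reaction energy of -101.1 kcal/mol at B3LYP-D3(BJ)/def2-SVP in the gas phase, in electronic energy, between the minima at the two ends of the path. The separate molecules show a reaction energy of -112.9 kcal/mol at ωB97M-V/def2-TZVP//B3LYP-D3(BJ)/def2-SVP in the gas phase, in electronic energy, between the separate, relaxed molecules of the two sides. The blind forecast of -78.0 kcal/mol for the reaction energy in electronic energy between the separate, relaxed molecules of the two sides at ωB97M-V/def2-TZVP//B3LYP-D3(BJ)/def2-SVP in the gas phase came out 34.9 kcal/mol too high.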